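`O=[c:9]1[o:8][n:6][c:5](-[c:7]2ccc(-c3cccc(F)c3)nc2)[o:2]1`

Start with what the drawing shows and trust nothing beyond it. The reactant holds a five-membered ring of O2, C5, N6, O8 and C9. C9 carries an exocyclic carbonyl oxygen and sits between the ring oxygens O2 and O8. C5 sits between O2 and N6 and bears a pyridine ring through C7, and that pyridine ring carries a fluorophenyl group. The reaction as drawn is `O=[c:9]1[o:8][n:6][c:5](-[c:7]2ccc(-c3cccc(F)c3)nc2)[o:2]1>>O=[C:9]=[O:8].Fc1cccc(-c2cc[c:7]([N:6]=[C:5]=[O:2])cn2)c1`. As drawn, from left to right, this step is a loss of carbon dioxide from a dioxazolone to an isocyanate (the Lossen type). Across the arrow the drawing asks for four changes: C7-N6 forms, while C7-C5, N6-O8 and C9-O2 break. C9 and O8 leave with the exocyclic oxygen as carbon dioxide, and C5, O2 and N6 stay with the pyridine ring in the isocyanate. C7 must therefore move from C5 to N6.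

What should come of this, judging from the structures alone? The forecaster judged N6-O8 the weakest bond in the ring and expected it to stretch well ahead of C9-O2. It reasoned that the ring would open and carbon dioxide would depart, with the migration of C7 coming only then; the path should therefore run in two stages. The forecaster expected the transition state to be central. The pyridine ring on C7 should help a migrating group little, and the fluorophenyl group was thought to be too remote to matter. A barrier typical of such ring fragmentations would be the outcome.

Each of these claims deserves a check. In the calculation, the level is B3LYP-D3(BJ)/def2-SVP in the gas phase and the energies are given in electronic energy, unless something else is named; a barrier is counted from the minimum at the reactant end of the path. Further, charges are IAO charges and bond orders are Wiberg bond orders in the IAO basis.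

How long are C9-O2 and N6-O8 partway up the climb? 24% into the stretch of the path in which the bonds change, the electronic energy at B3LYP-D3(BJ)/def2-SVP in the gas phase stands at 37.2 kcal/mol above the minimum at the reactant end of the path; C7-N6 is 2.26 Å long (bond order 0.06), C7-C5 is 1.51 Å long (0.93), N6-O8 is 1.75 Å long (0.62), C9-O2 is 1.93 Å long (0.39).

Where does the transition state lie? The transition state comes at 36% of the stretch of the path in which the bonds change. The blind forecast that the transition state would be central holds: the four forming and breaking bonds have made 45% of their change in bond order at the transition state, on average: by that measure (under 40% early, over 60% late) it is central; where it lies on the way, in per cent of the stretch, is another measure.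

How high is the barrier the molecule must cross? The saddle point carries a barrier in electronic energy above the minimum at the reactant end of the path at ωB97M-V/def2-TZVP//B3LYP-D3(BJ)/def2-SVP in the gas phase that comes to 44.5 kcal/mol. For the path itself there is a barrier in electronic energy above the minimum at the reactant end of the path at B3LYP-D3(BJ)/def2-SVP in the gas phase that comes to 41.7 kcal/mol. The blind forecast of 31.0 kcal/mol for the barrier in electronic energy above the minimum at the reactant end of the path at B3LYP-D3(BJ)/def2-SVP in the gas phase was 10.7 kcal/mol too low.

Do the four bonds change together, or one after the other? Along the path N6-O8 changes before C7-N6, and along the path C9-O2 changes before C7-C5. Within the ring, the blind forecast that N6-O8 would change before C9-O2 along the path is one that the numbers lean against: partway up the climb they put C9-O2 ahead, though not by enough on every measure for a firm call. The forecast that the path would run in two stages does not hold: the path runs in one stage.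

Where has C7 got to, between C5 and N6, near the close of the stretch? 99% into the stretch of the path in which the bonds change, the electronic energy at B3LYP-D3(BJ)/def2-SVP in the gas phase stands at 16.0 kcal/mol below the minimum at the reactant end of the path; C7-N6 is 1.44 Å long (bond order 0.93), C7-C5 is 2.04 Å long (0.08), N6-O8 is 2.72 Å long (0.00), C9-O2 is 2.58 Å long (0.01). The point at 99% of that stretch is not the path's end: its energy stands 30.5 kcal/mol above the minimum at the product end of the path. The calculation finds a -46.5 kcal/mol reaction energy in electronic energy between the minima at the two ends of the path at B3LYP-D3(BJ)/def2-SVP in the gas phase.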